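Here is the step: `[CH:3]#[N+:2][CH2-:8].C[C:5]#[C:9]C(F)F>>C[C:5]1=[C:9](C(F)F)[CH2:8][N:2]=[CH:3]1`. Before any energy, I look at what sits on each carbon that has to react. In `[CH:3]#[N+:2][CH2-:8]`, N2 carries the positive charge and stands between C3, which has one hydrogen, and C8, which has two hydrogens and the negative charge. In `C[C:5]#[C:9]C(F)F`, the triple bond runs between C5, which bears a methyl group, and C9, which bears a difluoromethyl group, and neither of these two carbons has a hydrogen. Two bonds form, C3-C5 and C8-C9, and a five-membered ring closes. That ring in `C[C:5]1=[C:9](C(F)F)[CH2:8][N:2]=[CH:3]1` keeps the methyl group on C5 and the difluoromethyl group on C9, and C5-C9 and N2-C3, drawn triple on the left, are drawn double on the right.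

The step drawn here, read from left to right, is a 1,3-dipolar cycloaddition of a nitrile ylide to an alkyne.

The calculation located the saddle point and the minima on both sides at B3LYP-D3(BJ)/def2-SVP, in gas phase, and every other level below is a single point on those same structures. How high is the climb for this pair? What is the reaction energy? And how far do those two numbers differ from one level to the next?

Energies are given in electronic energy at B3LYP-D3(BJ)/def2-SVP in the gas phase, unless something else is named, and a barrier is counted from the complex of the two partners. Starting from the geometry's own level, the pair faces a 10.9 kcal/mol barrier above the complex of the two partners, in electronic energy at B3LYP-D3(BJ)/def2-SVP in the gas phase. From one end of the path to the other, the step comes to a -87.0 kcal/mol reaction energy between the minima at the two ends of the path, in electronic energy at B3LYP-D3(BJ)/def2-SVP in the gas phase.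

Now the single points, one method after another, beginning with a method that appears with two basis sets. The first of them comes out at a 10.3 kcal/mol barrier above the complex of the two partners, in electronic energy at M06-2X/6-311+G(d,p)//B3LYP-D3(BJ)/def2-SVP in the gas phase. Over the whole step it gives a -89.3 kcal/mol reaction energy between the minima at the two ends of the path, in electronic energy at M06-2X/6-311+G(d,p)//B3LYP-D3(BJ)/def2-SVP in the gas phase. Set against B3LYP-D3(BJ)/def2-SVP, M06-2X/6-311+G(d,p)//B3LYP-D3(BJ)/def2-SVP moves the barrier, counted from the complex of the two partners, by 0.6 kcal/mol, which counts as about the same, both in electronic energy in the gas phase.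

With the method kept and a different basis set, the next single point comes out at an 11.1 kcal/mol barrier above the complex of the two partners, in electronic energy at M06-2X/def2-TZVP//B3LYP-D3(BJ)/def2-SVP in the gas phase. Its figure for the whole step is a -87.7 kcal/mol reaction energy between the minima at the two ends of the path, in electronic energy at M06-2X/def2-TZVP//B3LYP-D3(BJ)/def2-SVP in the gas phase. Set against B3LYP-D3(BJ)/def2-SVP, M06-2X/def2-TZVP//B3LYP-D3(BJ)/def2-SVP moves the barrier, counted from the complex of the two partners, by 0.2 kcal/mol, which counts as about the same, both in electronic energy in the gas phase.

Another method takes over for the next single point, which stands at a 12.2 kcal/mol barrier above the complex of the two partners, in electronic energy at ωB97X-D/6-311+G(d,p)//B3LYP-D3(BJ)/def2-SVP in the gas phase. For the whole step, that single point has a -92.1 kcal/mol reaction energy between the minima at the two ends of the path, in electronic energy at ωB97X-D/6-311+G(d,p)//B3LYP-D3(BJ)/def2-SVP in the gas phase. Set against B3LYP-D3(BJ)/def2-SVP, ωB97X-D/6-311+G(d,p)//B3LYP-D3(BJ)/def2-SVP raises the barrier, counted from the complex of the two partners, by 1.3 kcal/mol, both in electronic energy in the gas phase.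

The final method on my list gives an 11.4 kcal/mol barrier above the complex of the two partners, in electronic energy at ωB97M-V/def2-TZVP//B3LYP-D3(BJ)/def2-SVP in the gas phase. The whole step there comes to a -91.5 kcal/mol reaction energy between the minima at the two ends of the path, in electronic energy at ωB97M-V/def2-TZVP//B3LYP-D3(BJ)/def2-SVP in the gas phase. Set against B3LYP-D3(BJ)/def2-SVP, ωB97M-V/def2-TZVP//B3LYP-D3(BJ)/def2-SVP moves the barrier, counted from the complex of the two partners, by 0.5 kcal/mol, which counts as about the same, both in electronic energy in the gas phase.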